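The bonds to be made in `[CH:1]#[N+:7][CH2-:3].C[C:6]([N+](=O)[O-])=[CH2:2]>>C[C@:6]1([N+](=O)[O-])[CH2:3][N:7]=[CH:1][CH2:2]1` are C1-C2 and C3-C6. Each is a new carbon-carbon bond, and each joins one end of one molecule to one end of the other. C2-C6 drops to a single bond. No bond breaks as drawn. N7-C3 is a single bond as drawn on both sides of the arrow. The step drawn here, read from left to right, is a 1,3-dipolar cycloaddition of a nitrile ylide to an alkene.

The ylide `[CH:1]#[N+:7][CH2-:3]` is a chain of three heavy atoms with no substituent on it. C1, at one end, carries a single hydrogen and is joined to N7 by a triple bond as drawn. N7 stands in the middle, carries the formal positive charge and bears no hydrogen and no group. C3, at the other end, is a methylene carbon with two hydrogens and the formal negative charge.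

The alkene `[CH2:2]=[C:6](C)[N+](=O)[O-]` has two distinct ends. C2 is a methylene carbon with two hydrogens. C6 carries two groups, a methyl group and a nitro group, and the nitrogen of the nitro group is bonded directly to C6. The substituents at the reacting atoms are therefore confined to C6: C1, C2 and C3 carry hydrogen alone. The new bonds pair the ends in a definite way, with C1 joined to the methylene carbon C2, and the methylene carbon C3 joined to the substituted carbon C6.

The product `C[C@@:6]1([N+](=O)[O-])[CH2:2][CH:1]=[N:7][CH2:3]1` is drawn with a five-membered ring of four carbons and one nitrogen. Read round the ring, C6 is bonded to C3, C3 to N7, N7 to C1, C1 to C2, and C2 back to C6. N7 and C1 are joined by a double bond in the product, and C1 keeps its one hydrogen. C2 and C3 are ring methylene groups on either side of C6. C6 keeps its methyl and nitro groups, now has four different substituents, and is drawn with one defined configuration. The formal charges on N7 and C3 are gone in the product, while those of the nitro group stay.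

A bond's progress is the share made of its change in Wiberg bond order from end to end of the path; the energies, electronic, in the gas phase, at B3LYP-D3(BJ)/def2-SVP, count from the complex of the two partners. The barrier comes to 3.7 kcal/mol, the reaction energy to -64.7 kcal/mol. The saddle point has C1-C2 at 2.26 Å (bond order 0.30) and C3-C6 at 2.76 Å (bond order 0.13). There the two forming bonds have come 20% of their way on the mean; in its class, 166 steps computed alike, the median is 23% and eight of ten lie between 17% and 27%: this step lies inside that span. Halved at the median of their reaction energies, -61.9 kcal/mol, these steps show a median of 22% at the saddle points of the more downhill half and of 24% in the other half: in this class the bonds have come less far at the saddle points of the more downhill steps; this step is of the more downhill half. Three classes, computed alike and ordered by their median reaction energies, each with that median and, behind it, the median of how far the bonds have come at its saddle points: this step's own class, 166 steps: -61.9 kcal/mol, 23%; 657 steps of the kind a 1,3-dipolar cycloaddition of a diazo compound to an alkene: -23.3 kcal/mol, 34%; 44 steps of the kind a loss of carbon dioxide from a 1,3,4-oxathiazol-2-one to a nitrile sulfide: +8.6 kcal/mol, 62%. In this step's class the bonds have come within 6 points of the class's median in eight of ten or more of the steps: so much to allow for on a next step of the class; less far the more downhill that next step is. B3LYP-D3(BJ)/def2-SVP puts this step's reaction energy too high: on the same geometries ωB97M-V/def2-TZVP gives -72.6 kcal/mol. At ωB97M-V/def2-TZVP the median reaction energy for this step's class would be about -70 kcal/mol in place of -61.9 kcal/mol. At ωB97M-V/def2-TZVP the median reaction energy for the 1,3-dipolar cycloaddition of a diazo compound to an alkene would be about -31 kcal/mol in place of -23.3 kcal/mol. At ωB97M-V/def2-TZVP the median reaction energy for the loss of carbon dioxide from a 1,3,4-oxathiazol-2-one to a nitrile sulfide would be about +18 kcal/mol in place of +8.6 kcal/mol.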